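`CC(C)(C(F)(F)F)[C:1]#[CH:9].C1CO[BH:2]O1`

Reacting atoms first. C1 is the inner alkyne carbon, and its one substituent is a carbon bearing two methyl groups and a trifluoromethyl group. C9, at the end of the triple bond, carries a single hydrogen. B2 carries H2 and two oxygens. The step as drawn: `CC(C)(C(F)(F)F)[C:1]#[CH:9].C1CO[BH:2]O1>>CC(C)(C(F)(F)F)[C:1](=[CH2:9])[B:2]1OCCO1`. The step drawn here, read from left to right, is a hydroboration of an alkyne by a free monomeric borane, boron and hydrogen adding to one side over four centres.

The left side has two molecules: the alkyne `C#CC(C)(C)C(F)(F)F` and the borane `B1OCCO1`. The borane is a five-membered ring of one boron, two oxygens and two carbons, with an oxygen on each side of the boron. The right side has one molecule, the alkene `C=C(B1OCCO1)C(C)(C)C(F)(F)F`, which carries that ring on its inner carbon.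

Two bonds are new on the product side, C1-B2 and C9-H2. One is gone, B2-H2: H2 passes from B2 to C9. C1-C9 is drawn triple on the left and double on the right. In the product, C9 is a methylene end with two hydrogens, its original one and the former H2. C1 holds B2, C9 and the carbon with the methyl and trifluoromethyl groups. B2 now holds C1 and its two oxygens, and has no hydrogen.

Electronic energies in the gas phase are used throughout; by reaction energy is meant the difference between the separate, relaxed molecules of the two sides; the two levels differ in how the energy is computed, not in the structures: the geometries are those of B3LYP-D3(BJ)/def2-SVP. This step's reaction energy reads -45.7 kcal/mol at B3LYP/def2-SVP and -52.3 kcal/mol at B3LYP-D3(BJ)/def2-SVP; that is a shift of -6.6 kcal/mol. In this class, with 104 steps counted, the shift has its median at -5.3 kcal/mol; -8.0 kcal/mol to -4.2 kcal/mol holds eight of ten; among those counted, this step lies inside that span. On a further step of the class, the reaction energy at B3LYP-D3(BJ)/def2-SVP is estimated as the one at B3LYP/def2-SVP less 5.3 kcal/mol, give or take 2.7 kcal/mol (how far that span reaches from its median); what the margin covers is the shift's spread among the counted steps, not the error of either level. This step by the rule: -45.7 kcal/mol less 5.3 kcal/mol comes to -51.0 kcal/mol; the calculation at B3LYP-D3(BJ)/def2-SVP has -52.3 kcal/mol, 1.3 kcal/mol away, inside the margin.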